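Six reacting atoms form a ring at the transition state of `CC(=O)N/[CH:7]=[CH:9]/[CH2:5][CH2:6]/[CH:4]=[CH:3]/C>>CC(=O)N[C@@H:7]([C@@H:3](C)[CH:4]=[CH2:6])[CH:9]=[CH2:5]`, and that ring has the shape of a boat.

Where do these six atoms lie in the reactant? They lie along one open chain, in the sequence C7, C9, C5, C6, C4, C3. C7 and C9 are joined by a double bond, and so are C4 and C3, both drawn trans. Between the two double bonds stand the methylene carbons C5 and C6, with C5 attached to C9 and C6 attached to C4. The chain ends carry different groups: C7 bears the acetylamino group through its nitrogen, and C3 bears a methyl group.

Which bonds change on the way through the boat? C3-C7 forms between the two chain ends. C6-C5 breaks in the same step, at the centre of the chain. C3-C4 drops to a single bond, and C9-C7 drops to a single bond as well. C4-C6 rises to a double bond, and C5-C9 rises to a double bond. One bond is thus made, one is lost, and four change their order.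

What comes out? The product is `[CH2:6]=[CH:4][C@H:3](C)[C@@H:7]([CH:9]=[CH2:5])NC(C)=O`, again an open chain. C7 now holds the nitrogen, C3, C9 and one hydrogen. C3 holds the methyl group, C4, C7 and one hydrogen. Two vinyl groups end the branches, with C6 and C5 as their methylene ends. C7 and C3 are both stereocentres as drawn. The acetyl group and the methyl group pass through the step with their own bonds unchanged.

How high is the pass through this boat?

Energies are electronic, at B3LYP-D3(BJ)/def2-SVP; the barrier is counted from the minimum at the reactant end of the path; each number in a solvent rests on single points at the gas-phase geometries and is set against the gas phase; 0.5 kcal/mol or less counts as about the same. The calculation gives this saddle point a barrier of 40.4 kcal/mol in the gas phase. With the conductor-like model, acetonitrile lowers the barrier by 0.1 kcal/mol; toluene leaves it unchanged to the tenth of a kcal/mol: both count as about the same as in the gas phase. With SMD, acetonitrile raises the barrier by 0.7 kcal/mol; toluene raises it by 1.2 kcal/mol. The two continuum models part most for toluene: SMD gives a barrier 1.2 kcal/mol higher than the conductor-like model.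

Which atoms carry the charges to look at in this step?

The charges are IAO charges. The labelled atoms are the six chain carbons C3, C4, C5, C6, C7 and C9 as drawn, and at them C3-C7 forms, C6-C5 breaks, C3-C4 and C9-C7 drop to single bonds, and C4-C6 and C5-C9 rise to double bonds. At the transition state the labelled atoms bear about as much charge, signs aside, as at the reactant end of the path. Take 100 steps computed alike whose labelled atoms bear about as much charge, signs aside, at the transition state: acetonitrile in the conductor-like model lowers the barrier in 51 of them, leaves it about the same in 33 and raises it in 16; this step is among the 33 with about the same barrier; in SMD acetonitrile raises this step's barrier. With the geometries unchanged, a better level, ωB97M-V/def2-TZVP, gives this step a gas-phase barrier of 48.0 kcal/mol.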